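What has to happen to the bonds in `C/C=[C:6](N)\[C:3](=[CH:2]\C)[NH2:5]>>C/C=[C:6](/N)[CH:2](C)[C-:3]=[NH2+:5]`, and what does each reacting atom carry?

C6-C2 has to form and C6-C3 has to break. Its class: steps of two public data sets, computed anew, in which bonds between the same elements form, break and change their order in the same pattern.

Take the reactant, `C/[CH:2]=[C:3]([NH2:5])/[C:6](N)=C\C`, atom by atom. It is an open chain of six carbons with two carbon-carbon double bonds, and the single bond C6-C3 joins them. Each end of the chain is a methyl group. The reactant has no formal charges. C3 carries the amino group of N5, a double bond to C2 and the single bond to C6. C2 carries one hydrogen and a methyl group. C6 carries a second amino group, whose nitrogen has no label, and a double bond to an unlabelled carbon. That carbon bears one hydrogen and a methyl group. N5 bears two hydrogens.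

Now the change itself. C6, with its amino group and its double bond, shifts from C3 to the neighbouring atom C2. No hydrogen changes its atom in this step. C3-C2 drops to a single bond, and C3-N5 rises to a double bond. At the saddle point C6, C2 and C3 form a ring of three atoms, and C3-N5 lies outside that ring.

The product is `C/C=[C:6](/N)[CH:2](C)[C-:3]=[NH2+:5]`. The new bond C6-C2 gives C2 four single bonds: to hydrogen, to the methyl group, to C3 and to C6. C3 now has two neighbours, C2 and N5, and bears a formal negative charge. N5 bears a formal positive charge.

Gas phase, electronic energies, barriers from the minimum at the reactant end of the path; the geometries come from B3LYP-D3(BJ)/def2-SVP. From B3LYP/def2-SVP to B3LYP-D3(BJ)/def2-SVP this step's barrier goes from 66.3 kcal/mol to 66.0 kcal/mol: by -0.3 kcal/mol. In its class, 116 steps computed alike, the same change comes to -0.1 kcal/mol in the median and to between -0.6 kcal/mol and +0.3 kcal/mol in eight of ten: this step lies inside that span. A small median move, -0.1 kcal/mol: what counts on a next step of this class computed alike is the allowance, 0.5 kcal/mol around the barrier at B3LYP/def2-SVP with the median added: it held in eight of ten or more of these steps. For this step too the sum came within the allowance: 66.2 kcal/mol, 0.2 kcal/mol from its barrier at B3LYP-D3(BJ)/def2-SVP; with nothing added the two barriers lie 0.3 kcal/mol apart; this step is itself among the 116 steps counted.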